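`CC(C)[N:8]=[N+:7]=[N-:4].C/[CH:2]=[CH:6]\[N+](=O)[O-]>>CC(C)[N:8]1[N:7]=[N:4][C@H:6]([N+](=O)[O-])[C@@H:2]1C`

`C[N:8]=[N+:7]=[N-:4].C/[CH:2]=[CH:6]\[N+](=O)[O-]>>C[N:8]1[N:7]=[N:4][C@H:6]([N+](=O)[O-])[C@@H:2]1C`

The pair shown is made of two reactions of a single class: from left to right as drawn, a 1,3-dipolar cycloaddition of an azide to an alkene each time.

The two reactions differ in one group, the one on N8: an isopropyl group in the isopropyl member, a methyl group in the methyl member. On the left-hand side of each reaction stand two separate molecules. One is the azide, an open chain of three nitrogen atoms, N8, N7 and N4, with the varied group on the end atom N8 and formal charges on N7 and N4. The other is the alkene, whose double bond C2-C6 carries a methyl group on C2 and a nitro group on C6. On the right-hand side of each reaction stands one molecule, a five-membered ring of N8, N7, N4, C6 and C2. It has two bonds that the left-hand side lacks: N8-C2 and N4-C6. No bond is lost outright; N8-N7 drops to a single bond, C2-C6 drops to a single bond, and the formal charges on N7 and N4 are gone. On both sides the varied group stands directly on N8, an atom whose bonds change. On the right-hand side N8 is a ring atom bonded to N7 and C2, which places the group next to both of these atoms.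

At neither level is a structure relaxed again: reactants and products stand as optimised at B3LYP-D3(BJ)/def2-SVP; reaction energies are ranked with their signs, the more negative being the lower, and not ranked at 1.0 kcal/mol or less apart; only the level changes; the reaction energies stay electronic and in the gas phase; either member's reaction energy is a difference between the separate, relaxed molecules of the two sides: right-hand side less left-hand side. The isopropyl member's reaction energy at B3LYP-D3(BJ)/def2-SVP amounts to -26.5 kcal/mol, the methyl member's to -27.4 kcal/mol; neither is named as the lower, since 0.9 kcal/mol is too close to call. The reaction energies at ωB97M-V/def2-TZVP are -30.0 kcal/mol (the isopropyl member) and -31.1 kcal/mol (the methyl member); the difference comes to 1.1 kcal/mol, and the lower value belongs to the methyl member. The difference, the methyl member's reaction energy less the isopropyl member's, is itself a reaction energy: that of a formal exchange, the methyl member's reaction run forwards and the isopropyl member's run backwards. The isopropyl member's reaction energy shifts by -3.5 kcal/mol between B3LYP-D3(BJ)/def2-SVP and ωB97M-V/def2-TZVP; the methyl member's shifts by -3.7 kcal/mol; that takes the difference from -0.9 kcal/mol to -1.1 kcal/mol: a change of 0.2 kcal/mol. Within the class (490 counted pairs from 505 reactions), 0.4 kcal/mol is the median size of a difference's change, 2.9 kcal/mol that of a reaction energy's shift; in eight pairs out of ten the change is 0.9 kcal/mol or less; ranking is possible at B3LYP-D3(BJ)/def2-SVP for 350 pairs: at ωB97M-V/def2-TZVP the ranking comes out the same in 297, opposite in 3, too close to call in 50; this pair was itself counted. For one more pair from the class, take the difference as it stands at B3LYP-D3(BJ)/def2-SVP and use that value at ωB97M-V/def2-TZVP: eight pairs out of ten stay within 0.9 kcal/mol; the lower member stays the lower in 297 of 350 pairs that can be ranked; one reaction energy alone shifts by 2.9 kcal/mol in the median, at least double the 0.4 kcal/mol of a difference; whether either level is right in itself, these counts do not say. This pair: a change of 0.2 kcal/mol in the difference, within the 0.9 kcal/mol that covers eight pairs in ten; and a ranking is possible at ωB97M-V/def2-TZVP (the methyl member lower) but not at B3LYP-D3(BJ)/def2-SVP.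

How often such an estimate holds was counted on some computed cases of the class; for further cases it may hold less often.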